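The groups on and next to the reacting atoms can be read from the reaction as drawn: `O=c1o[cH:2][cH:5][cH:8][cH:6]1.Cc1ccc([CH:7]=[CH2:3])cc1>>Cc1ccc([C@H:7]2[C@@H:6]3C(=O)O[C@@H:2]([CH:5]=[CH:8]3)[CH2:3]2)cc1`. The step drawn here, read from left to right, is a Diels-Alder reaction of a 2-pyrone with an alkene.

The pyrone is a six-membered ring in which C2, C5, C8 and C6 form a chain of four carbons, each carrying one hydrogen. C2 stands next to the ring oxygen. C6 stands next to the carbonyl carbon, and that carbon is joined to the ring oxygen, so an ester group links the two ends of the chain. The double bonds of the chain lie at C5-C2 and C6-C8, and C8-C5 connects them. The alkene has two reacting carbons. C3 is a methylene end with two hydrogens. C7 bears one hydrogen and an aryl ring, a benzene ring with a methyl group para to the point of attachment.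

Two carbon-carbon bonds form. C6-C7 forms between the carbon next to the carbonyl group and the aryl-bearing carbon. C2-C3 forms between the carbon next to the ring oxygen and the methylene end. C7-C3 drops to a single bond. In the pyrone, C5-C2 and C6-C8 each drop to a single bond, and C8-C5 rises to a double bond.

New in the product is a six-membered carbocycle of C2, C5, C8, C6, C7 and C3, with the ester group bridging C2 and C6, which makes the molecule bicyclic. C2 now bears the ring oxygen, C3, C5 and one hydrogen; C6 bears the carbonyl carbon, C7, C8 and one hydrogen.

On geometries from B3LYP-D3(BJ)/def2-SVP throughout: electronic energies in the gas phase, with barriers from the separated molecules. From B3LYP-D3(BJ)/def2-SVP to B3LYP-D3(BJ)/def2-TZVP this step's barrier goes from 13.3 kcal/mol to 16.7 kcal/mol: by +3.4 kcal/mol. Its class, 36 steps computed alike, has a median of +4.8 kcal/mol for that change, with eight of ten from +3.5 kcal/mol to +6.1 kcal/mol: this step lies under the lower end of that span. The barrier at B3LYP-D3(BJ)/def2-SVP with the class's median added came within 1.3 kcal/mol of the barrier at B3LYP-D3(BJ)/def2-TZVP in eight of ten or more of these steps: allow for as much on a next step of the class. For this step the sum is 18.1 kcal/mol and the barrier at B3LYP-D3(BJ)/def2-TZVP 16.7 kcal/mol: 1.4 kcal/mol apart, outside the allowance; without the median added the miss is 3.4 kcal/mol; this step is one of the 36 steps counted.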